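Start with the drawing, and with what sits on and next to the reacting atoms: `C/N=C1\[O:6][C@H:4]2C[C@@H:5]12>>C/N=C1\[O+:6]=[C-:4]C[CH2:5]1`. By its class are meant the steps of two public data sets, computed anew, that share its pattern of bonds formed, broken and changed in order between the same elements.

The reactant is a fused bicycle of five ring atoms, in which a three-membered all-carbon ring and a four-membered ring share the C4-C5 bond. The three-membered ring is made of C4, C5 and one unlabelled methylene carbon. The four-membered ring is made of C4, C5, O6 and an unlabelled carbon that bears a methylimino group, a double bond out of the ring to a nitrogen that carries a methyl group. C4 carries O6, the methylene carbon, C5 and the hydrogen H4. C5 carries the methylimino carbon, the methylene carbon, C4 and a hydrogen of its own. O6 is the ring oxygen, bonded to C4 and to the methylimino carbon. Both C4 and C5 are drawn as stereocentres. One reacting carbon therefore has oxygen on it, and the other has the methylimino carbon on it.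

One molecule goes over to one isomer, with no partner. One bond forms, two break, and one changes order. H4 shifts from C4 to C5: the C4-H4 bond breaks and the C5-H4 bond forms. The C4-C5 bond, shared by both rings, breaks in the same step, and O6-C4 rises to a double bond. New in the product is a single five-membered ring of O6, C4, the methylene carbon, C5 and the methylimino carbon. C5 bears the former H4 as part of a ring methylene, and C4 bears no hydrogen and a formal negative charge, with the formal positive charge on O6. At the saddle point three of the four named atoms form a ring, and one of the changing bonds lies outside it.

Barriers from the minimum at the reactant end of the path, in electronic energy, in the gas phase, on geometries optimised at B3LYP-D3(BJ)/def2-SVP. The barrier of this step: 57.6 kcal/mol at M06-2X/def2-TZVP; 55.5 kcal/mol at ωB97M-V/def2-TZVP; the move, -2.1 kcal/mol. Its class, 223 steps computed alike, has a median of -0.8 kcal/mol for that change, with eight of ten from -2.2 kcal/mol to -0.2 kcal/mol: this step lies inside that span. Add the class's median to a barrier at M06-2X/def2-TZVP: in eight of ten or more of these steps the sum lay within 1.4 kcal/mol of the barrier at ωB97M-V/def2-TZVP; on a next step of the class allow for as much. On this step itself 57.6 kcal/mol with the median added gives 56.8 kcal/mol, 1.3 kcal/mol from the 55.5 kcal/mol at ωB97M-V/def2-TZVP: within that allowance; without the median added the miss is 2.1 kcal/mol; this step is itself among the 223 steps counted.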